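`CC(C)O/[CH:7]=[CH:9]\[CH2:8][O:5][C:4]#[N:3]>>CC(C)O[C@@H:7]([CH:9]=[CH2:8])[N:3]=[C:4]=[O:5]`

`O=C(C(F)(F)F)/[CH:7]=[CH:9]\[CH2:8][O:5][C:4]#[N:3]>>O=C(C(F)(F)F)[C@@H:7]([N:3]=[C:4]=[O:5])[CH:9]=[CH2:8]`

The two reactions shown share their class: either one, taken from left to right as drawn, is a [3,3]-sigmatropic rearrangement of an allylic cyanate or thiocyanate to an isocyanate or isothiocyanate.

The isopropoxy member and the trifluoroacetyl member share the same six atoms at work: N3, C4, O5, C8, C9 and C7. On the left-hand side of each stands an allylic cyanate. The cyano group, with C4 triple-bonded to N3, is attached to O5; O5 is bonded to the methylene carbon C8; and C8 is joined to C9, which has a double bond to C7. On the right-hand side of each stands an isocyanate. N3, C4 and O5 make up the isocyanate group on C7, and C9 and C8 make up a vinyl group on that same carbon. The new bond is N3-C7, and the bond that is gone is O5-C8. C4-O5 rises to a double bond, C8-C9 rises to a double bond, and C9-C7 drops to a single bond. N3-C4 is triple on the left and double on the right. The one group that is changed stands on C7: in the isopropoxy member it is the isopropoxy group, bonded through its oxygen, and in the trifluoroacetyl member it is the trifluoroacetyl group, bonded through its carbonyl carbon. On both sides of both reactions this group sits directly on C7, an atom whose bonds change.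

A difference of 1.0 kcal/mol or less is too close to call; above that, the lower reaction energy is the more negative or less positive one; neither the level nor the medium changes: each number is a reaction energy at B3LYP-D3(BJ)/def2-SVP in the gas phase; the four numbers rest on the structures optimised at B3LYP-D3(BJ)/def2-SVP, on which the harmonic frequencies are computed at the same level; one definition serves both members: right-hand side less left-hand side, taken between the reactant and the product, each at its lowest located minimum; in the free energies the temperature is 298.15 K and each molecule is an ideal gas at 1 atm.

The isopropoxy member's reaction energy in electronic energy amounts to -25.0 kcal/mol, the trifluoroacetyl member's to -27.4 kcal/mol: the trifluoroacetyl member is lower in reaction energy by 2.4 kcal/mol.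

Taken in free energy, the reaction energy is -25.6 kcal/mol in the isopropoxy member's case and -26.7 kcal/mol in the trifluoroacetyl member's: the trifluoroacetyl member is lower in reaction energy by 1.1 kcal/mol.

Subtracting the isopropoxy member's reaction energy from the trifluoroacetyl member's gives the energy of a formal exchange: the trifluoroacetyl member's reaction forwards, the isopropoxy member's backwards.

Between electronic energy and free energy the shifts in reaction energy are -0.6 kcal/mol for the isopropoxy member, +0.7 kcal/mol for the trifluoroacetyl member: the difference goes from -2.4 kcal/mol to -1.1 kcal/mol, a change of 1.3 kcal/mol.

In this class, where 205 pairs of 147 reactions are counted, one reaction energy shifts by 0.6 kcal/mol and a pair's difference by 0.7 kcal/mol (median sizes); in eight pairs out of ten the difference changes by 1.3 kcal/mol at most; 151 pairs can be ranked in electronic energy, and in free energy the ranking is unchanged in 121, reversed in none and lost, as too close, in 30; that count includes this pair.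

For a pair of the class that was not counted, the difference in electronic energy is kept as the estimate in free energy, with 1.3 kcal/mol either way covering eight cases out of ten; in 121 of the 151 ranked pairs the lower member stays the same; here the difference is no steadier than a single reaction energy, whose median shift is 0.6 kcal/mol against 0.7 kcal/mol; agreement between the two settings is counted; the accuracy of the harmonic treatment is a separate matter.

The rule, applied to this pair, misses by 1.3 kcal/mol, within the 1.3 kcal/mol allowed; and the trifluoroacetyl member keeps the lower reaction energy from electronic energy to free energy.

How often such an estimate holds was counted on some computed cases of the class; for further cases it may hold less often.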